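`C[C@@:4]1(C(F)F)[CH:3]=[CH:8][O:2]1>>C/[C:4](C(F)F)=[CH:3]/[CH:8]=[O:2]`

`C[C@:4]1(c2cccc(C#N)c2)[CH:3]=[CH:8][O:2]1>>C/[C:4](c1cccc(C#N)c1)=[CH:3]/[CH:8]=[O:2]`

Taken from left to right as drawn, the one reaction is a four-electron ring opening of a 2H-oxete and so is the other.

What stays the same in both reactions is the core: a four-membered ring on the left-hand side and an open chain on the right-hand side, built from the same four labelled atoms. In the difluoromethyl member and in the 3-cyanophenyl member alike, the ring on the left-hand side runs O2, C4, C3, C8 and back to O2, with a double bond between C3 and C8, and C4 carries a methyl group and the group that varies. On the right-hand side the ring is gone, and each product is an unsaturated aldehyde with C8 as the aldehyde carbon. The O2-C4 bond breaks. O2-C8 rises to a double bond, C3-C4 rises to a double bond, and C8-C3 drops to a single bond. The one change from member to member is the group on C4, an atom whose bonds change, and it stands on C4 on both sides. In the difluoromethyl member, C4 is bonded directly to the carbon that bears the two fluorines. In the 3-cyanophenyl member, C4 is bonded directly to a benzene ring carbon, and the cyano group sits on that ring, meta to the point of attachment.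

A reaction energy is, for both members, the difference between the reactant and the product, each at its lowest located minimum, left-hand side subtracted from right-hand side; which member has the lower, that is the more negative, reaction energy is said only for differences above 1.0 kcal/mol; the same structures, those optimised at B3LYP-D3(BJ)/def2-SVP, are used at both levels; only the level changes; the reaction energies stay electronic and in the gas phase. For the reaction energy at B3LYP-D3(BJ)/def2-SVP the calculation returns -24.9 kcal/mol for the difluoromethyl member and -27.5 kcal/mol for the 3-cyanophenyl member; the difference comes to 2.6 kcal/mol, and the lower value belongs to the 3-cyanophenyl member. The difluoromethyl member's reaction energy at B3LYP-D3(BJ)/def2-TZVP amounts to -25.6 kcal/mol, the 3-cyanophenyl member's to -29.7 kcal/mol, so that the 3-cyanophenyl member lies 4.1 kcal/mol lower. Run the 3-cyanophenyl member's reaction forwards and the difluoromethyl member's backwards, on paper: the energy of that exchange is the 3-cyanophenyl member's reaction energy less the difluoromethyl member's. Between B3LYP-D3(BJ)/def2-SVP and B3LYP-D3(BJ)/def2-TZVP the shifts in reaction energy are -0.7 kcal/mol for the difluoromethyl member, -2.2 kcal/mol for the 3-cyanophenyl member; that takes the difference from -2.6 kcal/mol to -4.1 kcal/mol: a change of 1.5 kcal/mol. For this class the count runs over 368 pairs, which draw on 264 reactions: 0.6 kcal/mol is the median size of a difference's change, 0.9 kcal/mol that of a reaction energy's shift; in eight pairs out of ten the change is 1.2 kcal/mol or less; of 303 pairs with a lower member at B3LYP-D3(BJ)/def2-SVP, that member is still the lower at B3LYP-D3(BJ)/def2-TZVP in 286, the other one in none, and the call is too close in 17; that count includes this pair. If the pair is a new one of this class, take the difference as it stands at B3LYP-D3(BJ)/def2-SVP and use that value at B3LYP-D3(BJ)/def2-TZVP: eight pairs out of ten stay within 1.2 kcal/mol; the ranking is kept in 286 of 303 ranked pairs; for a single reaction energy the median shift is 0.9 kcal/mol, above the difference's 0.6 kcal/mol yet under two times that; the 1.2 kcal/mol reflects how the differences scatter, not how accurate either level is. This pair: a change of 1.5 kcal/mol in the difference, outside the 1.2 kcal/mol that covers eight pairs in ten; and the 3-cyanophenyl member keeps the lower reaction energy from B3LYP-D3(BJ)/def2-SVP to B3LYP-D3(BJ)/def2-TZVP.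

How often such an estimate holds was counted on some computed cases of the class; for further cases it may hold less often.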